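In `O=[S@@:4]1[CH2:9][C:8](Cl)=[CH:2][CH2:3][O:7]1>>O=[S:4]=[O:7].Cl[C:8](=[CH2:9])[CH:2]=[CH2:3]`, S4 carries a doubly bonded oxygen, C8 carries a chlorine, and a methylene group sits on each heteroatom of the ring, C9 on S4 and C3 on O7. As drawn, from left to right, this step is a retro-hetero-Diels-Alder loss of sulfur dioxide from a sultine to a diene. The left side is one molecule, a six-membered ring closed through S4, C9, C8, C2, C3 and O7, with S4 a stereocentre as drawn and a double bond between C8 and C2. The right side is two molecules: sulfur dioxide, `O=[S:4]=[O:7]`, and the chlorinated diene `[CH2:3]=[CH:2][C:8](=[CH2:9])Cl`. Two ring bonds break, C9-S4 and C3-O7. C9-C8 rises to a double bond, C2-C3 rises to a double bond, and C8-C2 drops to a single bond. O7-S4 rises to a double bond. In the sulfur dioxide, S4 carries O7 and the oxygen it already had, each doubly bonded, and no carbon. In the diene, chlorine sits on C8, an inner carbon, and C9 and C3 are the two methylene ends. A reaction energy is the difference between the separate, relaxed molecules of the two sides; only the level of the energy changes: the geometries are those of B3LYP-D3(BJ)/def2-SVP; the energies are electronic, in the gas phase. For this step the calculation gives a reaction energy of 8.2 kcal/mol at B3LYP/def2-SVP and of 14.3 kcal/mol at B3LYP-D3(BJ)/def2-SVP; the shift is +6.1 kcal/mol. For this class (326 counted steps), shifts run from +6.0 kcal/mol to +8.9 kcal/mol in eight cases of ten, with a median of +7.7 kcal/mol; among those counted, this step lies inside that span. Given a further step of the class, add 7.7 kcal/mol to its reaction energy at B3LYP/def2-SVP to estimate the one at B3LYP-D3(BJ)/def2-SVP, give or take 1.7 kcal/mol, as far as that span reaches from the median; such a margin covers the move from one level to the other and says nothing of the error left at the second. On this step: 8.2 kcal/mol plus 7.7 kcal/mol gives 15.9 kcal/mol; the value computed at B3LYP-D3(BJ)/def2-SVP is 14.3 kcal/mol; 1.6 kcal/mol apart, inside the margin. A basis as small as def2-SVP describes oxidised sulfur poorly. With the geometries unchanged, a better level, ωB97M-V/def2-TZVP, gives this step a reaction energy of +8.7 kcal/mol.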